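What does the transition state of the step `[CH2:8]=[S+:5][O-:7].CO[CH:4]=[CH2:6]>>CO[C@H:4]1[CH2:8][S:5][O:7][CH2:6]1` look like, and how much energy does it take to reach it?

The forecaster could see the structures, the bonds that change, the level and the medium; it could see no number of the calculation. Partner A is `[CH2:8]=[S+:5][O-:7]`, which bears S5, O7 and C8, and partner B is `[CH2:6]=[CH:4]OC`, which bears C4 and C6. Partner A has C8 doubly bonded to S5 and O7 singly bonded to S5. Partner B has the methoxy group on C4, and C4 is doubly bonded to C6. Two bonds form, C8-C4 and O7-C6, and the drawn product is a ring of five atoms: C4, C8, S5, O7 and C6.

The forecaster reasoned that the methoxy group should push electron density toward C6. It expected C6 to be the nucleophilic end of the double bond and O7-C6 to be the leading bond. The forecaster thought that a developing cation at C4 should be stabilized by the methoxy oxygen, so C8-C4 should stay long. It argued that a forming carbon-oxygen bond should also be shorter than a forming carbon-carbon bond at comparable progress. The forecaster judged partner A a reactive dipole and partner B a good electron-rich partner, so it expected the barrier above their complex to be easily passed. The forecaster pictured one bond ahead of the other and a ring still far from its final geometry. The forecaster concluded that the transition state should stand midway on the path.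

The calculation locates a saddle point with a single imaginary frequency of 540i cm-1, and the path has a single stage. Take the carbon-carbon contact. The optimised structure has C8-C4 at 2.22 Å at the transition state, and the forecast of 2.40 Å for C8-C4 was 0.18 Å too long. The path then ends with C8-C4 at 1.55 Å at the product end of the path.

The contact to oxygen is the other new bond. This saddle point holds O7-C6 at 2.08 Å at the transition state, and the forecast of 2.00 Å for O7-C6 was 0.08 Å too short, which counts as a hit. The path then ends with O7-C6 at 1.42 Å at the product end of the path.

How high is the climb to this structure? The level is B3LYP-D3(BJ)/def2-TZVP//B3LYP-D3(BJ)/def2-SVP in the gas phase and the energies are given in enthalpy, unless something else is named; a barrier is counted from the complex of the two partners. The computed climb comes to a barrier of 28.1 kcal/mol in enthalpy above the complex of the two partners at B3LYP-D3(BJ)/def2-TZVP//B3LYP-D3(BJ)/def2-SVP in the gas phase. The blind forecast of 14.0 kcal/mol for the barrier in enthalpy above the complex of the two partners at B3LYP-D3(BJ)/def2-TZVP//B3LYP-D3(BJ)/def2-SVP in the gas phase was 14.1 kcal/mol too low. Ring closure as a whole comes with a reaction energy of -15.4 kcal/mol in enthalpy between the minima at the two ends of the path at B3LYP-D3(BJ)/def2-TZVP//B3LYP-D3(BJ)/def2-SVP in the gas phase.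

Next come the frontier orbitals of the two molecules. The gap from the HOMO of partner A to the LUMO of partner B at B3LYP-D3(BJ)/def2-SVP, 8.1 eV, is larger than the gap from the HOMO of partner B to the LUMO of partner A at B3LYP-D3(BJ)/def2-SVP, 4.0 eV.

What passes between the partners, and how far have the bonds come? By bond order is meant the Wiberg bond order in the IAO basis, by charge the IAO charge, at B3LYP-D3(BJ)/def2-SVP. Partner B has given up 0.17 e of charge at the transition state, and partner A has taken up 0.17 e of charge at the transition state. Within the old framework, the saddle point has a bond order of 1.32 for C8-S5 at the transition state, a bond order of 1.44 for C4-C6 and a bond order of 1.12 for S5-O7. For the new bonds, the bond order of C8-C4 at the transition state, 0.39, and that of O7-C6, 0.38, are about the same. Along the path C8-C4 and O7-C6 change together, and at the transition state, C8-C4 and O7-C6 are about equally far along. The two forming bonds have made 39% of their change in bond order on average at the transition state. The blind forecast that the transition state would be central does not hold: the saddle point is early.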